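`Br/[CH:4]=[CH:7]/[CH:6]=[CH2:2].C[N:9]=[O:8]`

As drawn, the reacting carbon C4 carries a bromine atom and one hydrogen, while the other reacting carbon, C2, is an unsubstituted methylene end. The reacting nitrogen N9 carries a methyl group, and the reacting oxygen O8 carries no group at all. The first molecule, `Br/[CH:4]=[CH:7]/[CH:6]=[CH2:2]`, is an open four-carbon chain running from C4 through C7 and C6 to C2. It has a double bond at each end, and its one substituent is the bromine; the double bond that bears the bromine is drawn trans. C7 and C6, the two inner carbons, carry one hydrogen each, so the bromine stands directly on a chain end and no group stands on the inner carbons. The second molecule, `C[N:9]=[O:8]`, is nitrosomethane, with a methyl group on the nitrogen of a nitrogen-oxygen double bond.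

The whole change is `Br/[CH:4]=[CH:7]/[CH:6]=[CH2:2].C[N:9]=[O:8]>>C[N:9]1[C@H:4](Br)[CH:7]=[CH:6][CH2:2][O:8]1`. In this one step, C4-N9 forms, joining the bromine-bearing carbon to the nitrogen, and C2-O8 forms, joining the methylene end to the oxygen. Within the chain, C4-C7 drops to a single bond, C6-C2 drops to a single bond, and C7-C6 rises to a double bond. N9-O8 drops to a single bond. No bond breaks as drawn. At the transition state, on the endo approach, the reacting atoms form a ring of six atoms.

The product, `C[N:9]1[O:8][CH2:2][CH:6]=[CH:7][C@H:4]1Br`, is a six-membered ring of four carbons, one nitrogen and one oxygen, with the nitrogen and the oxygen bonded to each other. Going round it, the atoms run O8, N9, C4, C7, C6, C2, and back to O8. Each group stays on its atom. The bromine remains on C4, which is now a ring carbon next to the ring nitrogen and is drawn as a stereocentre with one configuration. The methyl group remains on N9, and C2 is now a ring methylene bonded to O8.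

A card of this reaction's class is counted over 34 reactions that we have computed ourselves, each with a path that joins its two ends; each is, as drawn, a hetero-Diels-Alder reaction of a diene with a heterodienophile; all of them are computed here along the path that takes the endo approach, form pairings other than those of a cyclopentadiene, a furan, butadiene, a 1-substituted open-chain diene or a 2-substituted open-chain diene with an aliphatic aldehyde, and have 7 to 9 non-hydrogen atoms in all. The level is ωB97M-V/def2-TZVP//B3LYP-D3(BJ)/def2-SVP in the gas phase, the energies are electronic, and a barrier counts from the separated molecules. On the card the middle eight tenths of the barriers run from 11.8 kcal/mol to 19.4 kcal/mol, around a median of 13.6 kcal/mol. As an estimate for a member left out, the median of the others has a mean absolute error of 2.8 kcal/mol; for 59% of the members it lies within two kcal/mol. Made without this reaction, the estimate is 13.5 kcal/mol. Calculated, the barrier is 13.7 kcal/mol. Against the card's middle eight tenths this barrier lies inside the span. The estimate came out 0.2 kcal/mol too low, a miss smaller than the card's mean error of 2.8 kcal/mol. At the saddle point, C4-N9: between 1.66 Å and 1.97 Å in eight of ten of the card's reactions, 1.93 Å by the card's estimate, 1.92 Å in the calculation; C2-O8: between 2.06 Å and 2.64 Å in eight of ten of the card's reactions, 2.56 Å by the card's estimate, 2.57 Å in the calculation. The saddle point is early, judged by how far the bond changes have come.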